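On seeing the structures, the forecaster thought of a nitrogen shift that splits the molecule in two. The reactant is `C=[CH:4][C:3](C)(C)[CH2:9][NH:6]C`, and the products are `C[C:3](C)=[CH2:9]` and `C=[CH:4][NH:6]C`.

Which bonds have to change? In the reactant N6 is bonded to C9, C9 to C3, and C3 to C4. In the products N6 sits on C4. So N6-C4 forms, C3-C4 breaks and C9-N6 breaks, and C3-C9 rises to a double bond. The four reacting atoms form a ring of four at the transition state.

What height did the forecaster expect for the barrier? The forecaster reasoned that a ring of four atoms could not offer the favourable cyclic electron count of a six-electron ring, so the step should cost a great deal. It reasoned that the vinyl group would give no allylic help, and that the two methyl groups on C3 would give only slight support. The forecaster thought that the lone pair on nitrogen might ease the cost through some separation of charge. The forecaster concluded that the barrier should lie in the range of forbidden-like four-centre group transfers.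

What did it expect of the geometry? The forecaster pictured a balanced saddle point, in which C3-C4 would be strongly stretched and the new N6-C4 contact would be somewhat tighter than that but not close to a finished bond. The forecaster assumed that making and breaking would be about equally advanced and that the two sides would be close in energy, so the transition state should be central.

What does the saddle point look like in the calculation? The calculation gives N6-C4 at 1.52 Å and C3-C4 at 2.09 Å and C9-N6 at 1.71 Å at the transition state.

How far has each bond changed there? A word on the measures: the bond orders are of Wiberg's kind, in the IAO basis and the charges are IAO charges, at B3LYP-D3(BJ)/def2-SVP on the data set's geometries. The calculation gives N6-C4 with a bond order of 0.89 at the transition state and C3-C4 with a bond order of 0.39. Of the two breaking bonds, the bond order of C9-N6 at the transition state, 0.66, is larger than that of C3-C4, 0.39. The fourth bond of the ring appears as C3-C9 with a bond order of 1.17 at the transition state. On the shares of change: N6-C4 has made 76% of its change in bond order, and C3-C4 has made 61% of its change in bond order. For the bond from nitrogen to the methylene carbon, C9-N6 has made 34% of its change in bond order. Making is thus ahead of breaking, where the forecaster had expected the two to be about equally advanced. Over the set, on average the three forming and breaking bonds stand at 57% of their change in bond order.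

How is the charge spread over the ring? The calculation gives -0.16 e on N6 and -0.04 e on C4. The two carbons of the new alkene carry -0.14 e on C3 and -0.14 e on C9.

How high is the barrier? Here energies are given in electronic energy at B3LYP-D3/TZVP in the gas phase, unless something else is named, and a barrier is counted from the reactant as the data set optimised it on its own. The energies are the RGD1 data set's own, at B3LYP-D3/TZVP; the set assigned the saddle point to this reaction with a trained classifier and reports no path followed from it at a DFT level; bond orders and charges are ours, at B3LYP-D3(BJ)/def2-SVP on the data set's geometries. The calculation gives a 77.9 kcal/mol barrier in electronic energy at B3LYP-D3/TZVP in the gas phase (above the reactant as the data set optimised it on its own).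

How do the two sides compare in energy? The calculation gives a reaction energy in electronic energy at B3LYP-D3/TZVP in the gas phase (between the molecules of the two sides, each as the data set optimised it on its own) that comes to 12.1 kcal/mol. At this level the calculation puts the separate products further uphill than the forecaster's guess of two sides close in energy. For the back reaction it gives a reverse barrier in electronic energy at B3LYP-D3/TZVP in the gas phase (above the separate products, each as the data set optimised it on its own) that comes to 65.8 kcal/mol.

What became of each item of the forecast? On the barrier: the blind forecast of 65.0 kcal/mol for the barrier in electronic energy at B3LYP-D3/TZVP in the gas phase (above the reactant as the data set optimised it on its own) was 12.9 kcal/mol too low. On the new bond to nitrogen: the blind forecast of 2.00 Å for N6-C4 at the transition state was 0.48 Å too long. On the breaking carbon-carbon bond: the forecast of 2.20 Å for C3-C4 was 0.11 Å too long, which counts as a hit. On the position of the saddle point: the blind forecast that the transition state would be central holds: this is a central transition state.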